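Notes to self on the ring-opening of `[H]/N=C1/CC(C)N=N1`. Start with what is drawn, using the labelled version `[H]/N=[C:1]1\[N:9]=[N:7][CH:5](C)[CH2:2]1`. The molecule is a five-membered ring made of C1, C2, C5, N7 and N9. C1 carries an exocyclic imine nitrogen with one hydrogen, and inside the ring it is bonded to N9 on one side and to the methylene C2 on the other. C5 carries a methyl group and one hydrogen, and sits between C2 and N7. N7 and N9 are drawn as a double bond.

The products are `C[CH:5]=[N+:7]=[N-:9]` and `[CH2:2]=[C:1]=N`. Splitting the ring into these two fragments means that C1-N9 breaks and C5-C2 breaks. One fragment keeps C5, N7 and N9 with the methyl group, drawn with a formal positive charge on N7 and a formal negative charge on N9. The other fragment keeps C1, C2 and the imine nitrogen. As drawn, C2-C1 rises to a double bond and C5-N7 rises to a double bond. At the saddle point the reacting atoms form a ring of five atoms.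

The saddle point and the minima on both sides were optimised at B3LYP-D3(BJ)/def2-SVP in the gas phase; the other levels are single points on those geometries. Questions for this page: how high is the barrier, and by how much does the number differ when the level is changed?

Convention for everything below: barriers are counted from the minimum at the reactant end of the path; unless something else is named they are given in electronic energy, in the gas phase, at B3LYP-D3(BJ)/def2-SVP.

Shifts before absolute values, taking the levels by name. For the Minnesota level, in electronic energy in the gas phase, the change from B3LYP-D3(BJ)/def2-SVP to M06-2X/def2-TZVP//B3LYP-D3(BJ)/def2-SVP raises the barrier, counted from the minimum at the reactant end of the path, by 6.4 kcal/mol. For the range-separated level, in electronic energy in the gas phase, the change from B3LYP-D3(BJ)/def2-SVP to ωB97M-V/def2-TZVP//B3LYP-D3(BJ)/def2-SVP raises the barrier, counted from the minimum at the reactant end of the path, by 9.0 kcal/mol.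

Now the barriers themselves, same order of levels: on the geometries optimised at B3LYP-D3(BJ)/def2-SVP, the saddle point's and those of the minima on both sides, the barrier in electronic energy above the minimum at the reactant end of the path in the gas phase comes to 61.5 kcal/mol at B3LYP-D3(BJ)/def2-SVP, 67.9 kcal/mol at M06-2X/def2-TZVP and 70.5 kcal/mol at ωB97M-V/def2-TZVP.

The reaction energies get their own paragraph, again level by level. At the geometry's own level the calculation finds a reaction energy of 38.9 kcal/mol in electronic energy between the minima at the two ends of the path at B3LYP-D3(BJ)/def2-SVP in the gas phase. The next entry is a reaction energy of 42.4 kcal/mol in electronic energy between the minima at the two ends of the path at M06-2X/def2-TZVP//B3LYP-D3(BJ)/def2-SVP in the gas phase. The third entry is a reaction energy of 46.3 kcal/mol in electronic energy between the minima at the two ends of the path at ωB97M-V/def2-TZVP//B3LYP-D3(BJ)/def2-SVP in the gas phase.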